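`O=[S@:6]1[CH2:2][CH:3]=[CH:1][C@@H:5](c2ccc(Cl)cc2)[O:8]1>>O=[S:6]=[O:8].Clc1ccc(/[CH:5]=[CH:1]/[CH:3]=[CH2:2])cc1`

`O=[N+]([O-])c1cccc([C@H:5]2[CH:1]=[CH:3][CH2:2][S@@:6](=O)[O:8]2)c1>>O=[N+]([O-])c1cccc(/[CH:5]=[CH:1]/[CH:3]=[CH2:2])c1.O=[S:6]=[O:8]`

Read from left to right, both reactions drawn here are of one class: each is a retro-hetero-Diels-Alder loss of sulfur dioxide from a sultine to a diene.

The two reactants differ at one position, the aryl group on C5: the 4-chlorophenyl member carries a 4-chlorophenyl ring there, the 3-nitrophenyl member a 3-nitrophenyl ring. In the 4-chlorophenyl member the chlorine stands para to the ring carbon attached to C5; in the 3-nitrophenyl member the nitro group stands meta to that carbon. The aryl ring is bonded directly to C5, an atom that loses a bond, and the chlorine and the nitro group lie further off, on ring carbons outside the reacting atoms.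

Each reactant is a sultine, a six-membered ring that runs from S6 through C2, C3, C1, C5 and O8 back to S6. S6 also bears an exocyclic oxygen, C2 is a methylene group, C3 and C1 share the ring's carbon-carbon double bond, and C5 carries a hydrogen beside the aryl group. In both members two bonds break, C2-S6 and C5-O8, and no new bond forms between atoms that were apart. C2-C3 rises to a double bond, C1-C5 rises to a double bond and O8-S6 rises to a double bond, while C3-C1 drops to a single bond. The products of both members are sulfur dioxide, which holds S6, O8 and the exocyclic oxygen, and an open-chain diene running through C5, C1, C3 and C2, with the aryl group on C5, a methylene end at C2 and the C1-C5 double bond drawn trans.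

Every barrier below is an electronic energy at B3LYP-D3(BJ)/def2-SVP; both media use one set of geometries, optimised in the gas phase; a barrier means, for both members, the height above the reactant at its lowest located minimum; a gap is called only where it is larger than 1.0 kcal/mol. In the gas phase one finds a barrier of 16.3 kcal/mol for the 4-chlorophenyl member and of 17.2 kcal/mol for the 3-nitrophenyl member: 0.9 kcal/mol apart, and so too close to call. The 4-chlorophenyl member's barrier stands at 15.3 kcal/mol and the 3-nitrophenyl member's at 16.5 kcal/mol in a conductor-like polarizable continuum model of acetonitrile: the 4-chlorophenyl member has the lower barrier, by 1.2 kcal/mol. Going from the gas phase to the conductor-like model of acetonitrile, the barrier of the 4-chlorophenyl member moves by -1.0 kcal/mol, that of the 3-nitrophenyl member by -0.7 kcal/mol; the gap, the 3-nitrophenyl member's barrier less the 4-chlorophenyl member's, goes from +0.9 kcal/mol to +1.2 kcal/mol: a move of 0.3 kcal/mol. Among 240 counted pairs that 221 reactions of the class form, 0.5 kcal/mol is the median size of a barrier's move and 0.3 kcal/mol that of a gap's; eight of ten gaps move by 0.7 kcal/mol or less; of the 117 pairs whose gap is called in the gas phase, the order in the conductor-like model of acetonitrile is the same in 109, the reverse in none and too close to call in 8; this pair is one of those counted. Turning to a further pair of the class, take the gap in the gas phase as the estimate of the gap in the conductor-like model of acetonitrile, usually to within 0.7 kcal/mol; against a gap's 0.3 kcal/mol, a barrier's own median move is 0.5 kcal/mol: more, but not twice as much; none of these numbers says how accurate the continuum model is. With 0.3 kcal/mol, the move of this pair's gap lies within the allowance of 0.7 kcal/mol; in the gas phase the two are too close to call; in the conductor-like model of acetonitrile the 4-chlorophenyl member has the lower barrier.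

How often such an estimate holds was counted on some computed cases of the class; for further cases it may hold less often.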